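Start with what is drawn. The first molecule, `CC(=O)N[c:4]1o[cH:3][cH:1][cH:8]1`, is a five-membered ring with one oxygen in it, and its ring carbon C4 carries the nitrogen of an acetamido group. The ring oxygen sits between C4 and C3, and C3, C1 and C8 each bear a hydrogen. The second molecule, `O=C[CH:9]=[CH2:2]`, is an alkene whose carbon C9 carries an aldehyde group, while C2 is a plain methylene end. The product `CC(=O)N[C@:4]12O[C@H:3]([CH:1]=[CH:8]1)[C@@H:9](C=O)[CH2:2]2` is bicyclic, with the oxygen as a bridge between C4 and C3.

Two bonds form. C4-C2 is a new bond that joins the methylene end to the carbon bearing the acetamido group. C3-C9 is a new bond that joins the aldehyde-bearing carbon to the other carbon next to oxygen. C4-C8, C1-C3 and C2-C9 each drop to a single bond, and C8-C1 rises to a double bond. At the saddle point the reacting atoms form a ring of six atoms, in an exo shape with the enal s-cis.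

How high would one put the climb from the structures alone? The forecaster reasoned that the nitrogen feeds electron density into the ring and that the aldehyde pulls density away from the alkene, a pairing that should ease the reaction. It argued, however, that the pushing effect should be felt mainly at C3 and the pull mainly at C2. The forecaster judged that the pairing of ends drawn here joins neither of these to the other, so that the help from the substituents would be largely used up. For the reaction energy, the forecaster thought that trading two pi bonds for two sigma bonds should release energy. It expected the lost stabilisation of the ring and the price of the bridged skeleton to take back a good part of that.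

Now to the energies, with the convention stated once: what follows is electronic energy at ωB97M-V/def2-TZVP on geometries from B3LYP-D3(BJ)/def2-SVP in the gas phase wherever nothing else is named, with each barrier counted from the separated molecules. For the height of the saddle point, the blind forecast of 20.0 kcal/mol for the barrier in electronic energy above the separated molecules at ωB97M-V/def2-TZVP//B3LYP-D3(BJ)/def2-SVP in the gas phase lies 0.2 kcal/mol over the calculated value and counts as a hit. Product against starting materials: the blind forecast of -13.0 kcal/mol for the reaction energy in electronic energy between the separate, relaxed molecules of the two sides at ωB97M-V/def2-TZVP//B3LYP-D3(BJ)/def2-SVP in the gas phase lies 1.2 kcal/mol over the calculated value and counts as a hit.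

That single saddle point carries several barrier values, depending on the method applied to it: with the saddle point and the minima on both sides kept as optimised at B3LYP-D3(BJ)/def2-SVP, the barrier in electronic energy above the separated molecules in the gas phase comes to 15.5 kcal/mol at B3LYP-D3(BJ)/def2-SVP, 25.3 kcal/mol at B3LYP/6-31G(d), 18.2 kcal/mol at M06-2X/6-311+G(d,p), 16.1 kcal/mol at M06-2X/6-31G(d) and 19.8 kcal/mol at ωB97M-V/def2-TZVP. Set against the method that supplied the geometries, each one has its own shift. In electronic energy in the gas phase, the change from B3LYP-D3(BJ)/def2-SVP to B3LYP/6-31G(d)//B3LYP-D3(BJ)/def2-SVP raises the barrier, counted from the separated molecules, by 9.8 kcal/mol. In electronic energy in the gas phase, the change from B3LYP-D3(BJ)/def2-SVP to M06-2X/6-311+G(d,p)//B3LYP-D3(BJ)/def2-SVP raises the barrier, counted from the separated molecules, by 2.6 kcal/mol. In electronic energy in the gas phase, the change from B3LYP-D3(BJ)/def2-SVP to M06-2X/6-31G(d)//B3LYP-D3(BJ)/def2-SVP moves the barrier, counted from the separated molecules, by 0.5 kcal/mol, which counts as about the same.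

The surroundings come last. For toluene, going from the gas phase to a conductor-like polarizable continuum model of toluene at B3LYP-D3(BJ)/def2-SVP, in electronic energy, moves the barrier, counted from the separated molecules, by 0.4 kcal/mol, which counts as about the same, and going from the gas phase to the SMD (solvation model based on density) continuum model of toluene at B3LYP-D3(BJ)/def2-SVP, in electronic energy, moves the barrier, counted from the separated molecules, by 0.6 kcal/mol, which counts as about the same. For acetonitrile, going from the gas phase to a conductor-like polarizable continuum model of acetonitrile at B3LYP-D3(BJ)/def2-SVP, in electronic energy, moves the barrier, counted from the separated molecules, by 0.7 kcal/mol, which counts as about the same, and going from the gas phase to the SMD (solvation model based on density) continuum model of acetonitrile at B3LYP-D3(BJ)/def2-SVP, in electronic energy, moves the barrier, counted from the separated molecules, by 0.5 kcal/mol, which counts as about the same.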